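Notes to self on the azide plus bromoalkyne step. Reading the drawings: in `Fc1cccc([N:9]=[N+:6]=[N-:8])c1` the nitrogen N9 carries the fluorophenyl ring, N6 is the middle nitrogen with the formal positive charge, and N8 is the terminal nitrogen with the formal negative charge. In `C[C:7]#[C:1]Br` the carbon C1 carries the bromine and C7 carries the methyl group. The product `C[c:7]1[n:8][n:6][n:9](-c2cccc(F)c2)[c:1]1Br` has the new bonds N9-C1 and N8-C7, so bromine ends up on the ring carbon next to the nitrogen that bears the aryl group. The reacting atoms N9, N6, N8, C7 and C1 make up a ring of five atoms at the transition state.

Now what one would expect with no numbers at hand. The forecaster reasoned that both alkyne carbons are substituted and would be shielded against the incoming azide. It reasoned that the alkyne would be only weakly polarised, so the barrier should stay in the ordinary range for a thermal addition of this kind. The forecaster thought that bringing the bromine close to the aryl ring would cost something. It thought that the polarisable bromine might help a bit and that the fluorine should matter only slightly. For the reaction energy, the forecaster argued that two new single bonds and an aromatic ring should release a lot of energy, and it expected the substitution to trim that release somewhat.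

Convention for my numbers: what follows is electronic energy at ωB97M-V/def2-TZVP on geometries from B3LYP-D3(BJ)/def2-SVP in the gas phase wherever nothing else is named, with each barrier counted from the separated molecules. For the saddle point the calculation gives a barrier of 21.5 kcal/mol in electronic energy above the separated molecules at ωB97M-V/def2-TZVP//B3LYP-D3(BJ)/def2-SVP in the gas phase. The blind forecast of 27.0 kcal/mol for the barrier in electronic energy above the separated molecules at ωB97M-V/def2-TZVP//B3LYP-D3(BJ)/def2-SVP in the gas phase came out 5.5 kcal/mol too high. The overall change comes out as a -71.7 kcal/mol reaction energy in electronic energy between the separate, relaxed molecules of the two sides at ωB97M-V/def2-TZVP//B3LYP-D3(BJ)/def2-SVP in the gas phase. On that energy balance, the blind forecast of -50.0 kcal/mol for the reaction energy in electronic energy between the separate, relaxed molecules of the two sides at ωB97M-V/def2-TZVP//B3LYP-D3(BJ)/def2-SVP in the gas phase came out 21.7 kcal/mol too high.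

Same saddle point, other starting point. If I count from the complex, I get a barrier of 26.0 kcal/mol in electronic energy above the complex of the two partners at ωB97M-V/def2-TZVP//B3LYP-D3(BJ)/def2-SVP in the gas phase. At the geometry's own level, counted from the complex of the two partners the barrier in electronic energy at B3LYP-D3(BJ)/def2-SVP in the gas phase is 6.2 kcal/mol higher than counted from the separated molecules. The depth of the complex is no sharp number here: in a double-zeta basis close partners borrow each other's basis functions, and that lowers both the complex and the transition state by a few kcal/mol against the separated molecules.

Same geometries, other levels: on the geometries optimised at B3LYP-D3(BJ)/def2-SVP, the saddle point's and those of the minima on both sides, the barrier in electronic energy above the separated molecules in the gas phase comes to 15.6 kcal/mol at B3LYP-D3(BJ)/def2-SVP, 18.6 kcal/mol at B3LYP-D3(BJ)/def2-TZVP, 16.2 kcal/mol at PBE0-D3(BJ)/def2-SVP, 20.7 kcal/mol at ωB97X-D/def2-SVP and 21.5 kcal/mol at ωB97M-V/def2-TZVP. For the basis set alone, going from B3LYP-D3(BJ)/def2-SVP to B3LYP-D3(BJ)/def2-TZVP//B3LYP-D3(BJ)/def2-SVP, in electronic energy in the gas phase, raises the barrier, counted from the separated molecules, by 3.1 kcal/mol. Swapping the functional, going from B3LYP-D3(BJ)/def2-SVP to PBE0-D3(BJ)/def2-SVP//B3LYP-D3(BJ)/def2-SVP, in electronic energy in the gas phase, moves the barrier, counted from the separated molecules, by 0.7 kcal/mol, which counts as about the same. And finally, going from B3LYP-D3(BJ)/def2-SVP to ωB97X-D/def2-SVP//B3LYP-D3(BJ)/def2-SVP, in electronic energy in the gas phase, raises the barrier, counted from the separated molecules, by 5.1 kcal/mol.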